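`N(c1ccc(S(N)(=O)=O)cc1Cl)C(=O)C[S:4][c:9]1[n:10]([c:8]([CH3:7])nn1)-[c:2]1[c:3]2c(cc(Br)[cH:1]1)ccc[n:5]2`

The part that moves is the N10-C2 bond, which joins a triazole ring to a quinoline ring system in this molecule: `N(c1ccc(S(N)(=O)=O)cc1Cl)C(=O)C[S:4][c:9]1[n:10]([c:8]([CH3:7])nn1)-[c:2]1[c:3]2c(cc(Br)[cH:1]1)ccc[n:5]2`

The step is a biaryl-type turn through the plane. The chain on S4 ends in an anilide ring bearing chlorine and a sulfonamide group, and a bromine sits on the quinoline; both lie away from the moving bond. Of the four atoms beside the axis, C9 bears a sulfur substituent, C8 bears a methyl group, C1 bears a hydrogen and C3 belongs to a fused ring. In the flat form C8 lines up with C1, and C9 with C3. The geometries and energies come from the neural network potential OrbMol v2.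

The forecaster judged the contact of the methyl group with H1 to be moderate, as turning the methyl group let H7 stagger. The contact of S4 with N5 seemed the harder one, for sulfur was large and N5 aimed its lone pair at it. A faint attraction between the two was thought unlikely to help much at so short a distance. The five-membered ring splayed its substituents outward, both rings and the bond angles could bend, and N5 was smaller than a peri carbon with its hydrogen, and all of this was taken to lower the cost. The forecaster therefore foresaw a hindered but unlocked axis, with most of the price paid at the S4 and N5 contact. At the start the rings were pictured sitting almost perpendicular, with weak conjugation across the bond and crowding in command, and a small tilt was allowed for the unequal flanking groups.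

Now to the calculation. The potential was built to copy ωB97M-V with def2-TZVPD. In the form it leaves the twist about N10-C2 is about 85°, at the transition state 3°, in the form it reaches about 70°. The torsion angle C8-N10-C2-C3 is 180° at the saddle. At the transition state, where C8 meets C1, H7···H1 is down to 1.90 Å. Where C9 passes C3, the nearest approach is S4···N5 at 2.51 Å. N10-C2 moves from 1.42 Å through 1.44 Å in the transition state to 1.42 Å. The angle C8-N10-C2 passes from 128° in the form it leaves to 124° at the saddle point and to 128° in the form it reaches. Energies are gas-phase electronic energy, measured from the first minimum, unless noted. The path has a 21.7 kcal/mol barrier in electronic energy. The path was traced from a single starting conformer. The end lies 2.8 kcal/mol above the start in electronic energy. The profile also holds a barrier of 18.9 kcal/mol in electronic energy for the way back. The same step carries a barrier of 22.7 kcal/mol in free energy at 298 K, low modes treated after Grimme, and the free energy of the step at 298 K comes to 1.8 kcal/mol. A second flat form, C8 beside C3, was left out.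

The verdicts on the forecast follow. The guess for the barrier in electronic energy, 18.0 kcal/mol, ended up 3.7 kcal/mol too low. For the twist at the start the guess came to 80°, about 5° too narrow.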